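A hydrogen walking along a diene: that is what the forecaster thought on seeing the two structures. I start there and go slowly.

What is drawn? The reactant is `c1ccc([C:3]2=[CH:9][CH:7]=[CH:6]C[CH2:1]2)cc1`. A six-membered carbon ring carries a phenyl group on C3. C1 is a saturated ring carbon next to C3, and it holds H1. From C1 the chain runs through C3, C9 and C7 to C6. The product is `c1ccc([C:3]2=[CH:1]C[CH2:6][CH:7]=[CH:9]2)cc1`. There the former H1 sits on C6. So H1-C1 breaks and H1-C6 forms. In the drawing C1-C3 rises to a double bond, and C3-C9 drops to a single bond. C9-C7 rises to a double bond, and C7-C6 drops to a single bond. The phenyl group stays on C3 throughout. The rest of the ring skeleton is untouched.

Now the forecast, before any number. The forecaster reasoned that the hydrogen would pass from one end of the five-carbon chain to the other without an intermediate. It reasoned that the phenyl group stays conjugated on both sides, so the two minima should lie close in energy. A transfer between two such alike ends should, the forecaster argued, put the hydrogen about equally between C1 and C6. The transition state was therefore expected in the middle of the path. Both partial bonds to H1 were expected to be stretched, and to about equal lengths.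

On the barrier the forecaster thought of the ring. It reasoned that the ends of the chain in a six-membered ring lie farther apart than in a five-membered one, so the hydrogen would have to reach across. That should make the shift costly, in the forecaster's view. The phenyl group was expected to help only a little, since the forecaster judged that C3 neither gives nor takes the hydrogen.

That is the forecast. I commit to it and turn to the calculation, geometry first.

I begin with the bond to be made. At the far end of the path I find H1-C6 measuring 1.11 Å at the product end of the path. That is where this bond must arrive. The optimised saddle point has H1-C6 measuring 1.51 Å at the transition state. On this distance, the forecast of 1.43 Å for H1-C6 is 0.08 Å shorter than the calculated value and counts as a hit.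

Next the bond to be given up. It starts with H1-C1 measuring 1.11 Å at the reactant end of the path. At the top of the path the structure shows H1-C1 measuring 1.53 Å at the transition state. The forecast of 1.43 Å for H1-C1 is 0.10 Å shorter than the calculated value and counts as a hit.

How do the two lengths stand to each other? H1-C6 at the transition state, 1.51 Å, and H1-C1, 1.53 Å, are about the same.

Lengths are one view. Bond orders are another, and I need a convention for them: by bond order is meant the Wiberg bond order in the IAO basis, by charge the IAO charge, at B3LYP-D3(BJ)/def2-SVP. The hydrogen then carries an H1-C6 bond order of 0.44 at the transition state and an H1-C1 bond order of 0.43. What of the carbon chain? Going along it I read a C1-C3 bond order of 1.35, a C3-C9 bond order of 1.39 and a C9-C7 bond order of 1.47. The remaining link shows a C7-C6 bond order of 1.38.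

How does the change unfold along the path? Along the path the bonds change in one stage, and along the path H1-C1 and H1-C6 change together. The calculation also assigns a synchronicity of 0.94 at the transition state.

How far along is the saddle point? On average the two forming and breaking bonds stand at 50% of their change in bond order at the transition state. Concerning its place on the path, the blind forecast that the transition state would be central holds: the transition state is central.

Does the hydrogen pick up charge on its way? It has 0.13 e on H1 at the reactant end of the path and 0.11 e on H1 at the transition state.

Only the energies are left. One convention before them: unless something else is named, an energy here is an electronic energy with zero-point energy at ωB97M-V/def2-TZVP on geometries from B3LYP-D3(BJ)/def2-SVP in the gas phase, and a barrier is counted from the reactant at its lowest located minimum. I take the two ends of the step before the climb. Between them the computation yields a 0.5 kcal/mol reaction energy in electronic energy with zero-point energy between the separate, relaxed molecules of the two sides at ωB97M-V/def2-TZVP//B3LYP-D3(BJ)/def2-SVP in the gas phase. Now the climb itself. The calculation finds a barrier in electronic energy with zero-point energy above the reactant at its lowest located minimum at ωB97M-V/def2-TZVP//B3LYP-D3(BJ)/def2-SVP in the gas phase that comes to 41.7 kcal/mol. Here the blind forecast of 40.0 kcal/mol for the barrier in electronic energy with zero-point energy above the reactant at its lowest located minimum at ωB97M-V/def2-TZVP//B3LYP-D3(BJ)/def2-SVP in the gas phase lies 1.7 kcal/mol under the calculated value and counts as a hit.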